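Note to self: read the drawing before anything else. The 3-fluorophenyl member is `C/[CH:8]=[CH:4]/[CH:9]=[CH2:7].Fc1cccc([CH:3]=[O:6])c1>>C[C@@H:8]1[CH:4]=[CH:9][CH2:7][C@H:3](c2cccc(F)c2)[O:6]1`, and the 2-chlorophenyl member is `C/[CH:8]=[CH:4]/[CH:9]=[CH2:7].Clc1ccccc1[CH:3]=[O:6]>>C[C@@H:8]1[CH:4]=[CH:9][CH2:7][C@H:3](c2ccccc2Cl)[O:6]1`. Both use the same diene, `C/[CH:8]=[CH:4]/[CH:9]=[CH2:7]`. C7 is its bare methylene end, C8 is the end carrying the methyl group, and C4 and C9 lie between them. C3 is the aldehyde carbon, with O6 as its oxygen and the aryl ring directly on it. C7-C3 and C8-O6 are the two new bonds, which close a six-membered ring. C3-O6, C8-C4 and C9-C7 drop to single bonds, and C9-C4 rises to a double bond.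

The one change sits in the group on C3, an atom that gains a bond. The 2-chlorophenyl member has a chlorine three bonds from C3, and the 3-fluorophenyl member has a fluorine four bonds from C3.

The forecaster reasoned that pulling electron density away from C3 and O6 should ease the addition. It argued that an ortho chlorine would pull strongly on the aldehyde carbon. It also expected that chlorine to twist the carbonyl out of the ring plane and cost the free aldehyde some conjugation, a mistaken premise, since that aldehyde stays essentially planar, with its oxygen turned away from the chlorine. A meta fluorine was expected to withdraw from a remote seat and leave the aldehyde planar. The forecaster concluded that the 2-chlorophenyl member would have the lower barrier, and it also guessed the gap between the two.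

Unless something else is named, barriers are counted from the separated molecules and given in electronic energy, in the gas phase, at ωB97M-V/def2-TZVP//B3LYP-D3(BJ)/def2-SVP. The blind forecast that the 2-chlorophenyl member would have the lower barrier holds: the barrier in electronic energy above the separated molecules at ωB97M-V/def2-TZVP//B3LYP-D3(BJ)/def2-SVP in the gas phase for the 2-chlorophenyl member, 19.9 kcal/mol, is lower than that for the 3-fluorophenyl member, 21.9 kcal/mol. As for the size, the blind forecast of 1.5 kcal/mol for the gap by which the 2-chlorophenyl member would lie below the other, both barriers taken in electronic energy above the separated molecules at ωB97M-V/def2-TZVP//B3LYP-D3(BJ)/def2-SVP in the gas phase, came out 0.5 kcal/mol too small, which counts as a hit. From one member to the other, the barrier in electronic energy above the separated molecules at ωB97M-V/def2-TZVP//B3LYP-D3(BJ)/def2-SVP in the gas phase of the 3-fluorophenyl member lies 2.0 kcal/mol above that of the 2-chlorophenyl member.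

Now the two transition states. Each is endo, with the reacting atoms in a ring of six. By bond order is meant the Wiberg bond order in the IAO basis, by charge the IAO charge, at B3LYP-D3(BJ)/def2-SVP. The bonds to ask about are C7-C3 and C8-O6, then the atoms at their ends. For these bonds and atoms, the two members are about the same in the mean share of their change in bond order that the two forming bonds have made, the charge on C7, the charge on C8, the charge on C3, the charge on O6 and the synchronicity, all at the transition state. Along the path, the transition state is central in both members.

The step ends at `C[C@@H]1C=CC[C@H](c2cccc(F)c2)O1` and `C[C@@H]1C=CC[C@H](c2ccccc2Cl)O1`. For the whole step, the reaction energy in electronic energy between the separate, relaxed molecules of the two sides at ωB97M-V/def2-TZVP//B3LYP-D3(BJ)/def2-SVP in the gas phase for the 3-fluorophenyl member, -26.0 kcal/mol, is higher than that for the 2-chlorophenyl member, -27.8 kcal/mol. A second pair of barriers closes these notes, and the barrier in electronic energy above the separated molecules at B3LYP-D3(BJ)/def2-SVP in the gas phase for the 2-chlorophenyl member, 15.3 kcal/mol, is lower than that for the 3-fluorophenyl member, 17.5 kcal/mol.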